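Look first at what sits on the reacting atoms in `O[CH3:7].C/[N:9]=[CH:6]/O>>C[NH:9][CH:6](O)[CH2:7]O`. C7 is the methanol carbon, and it carries a hydroxyl group and the hydrogen H7. C6 also carries a hydroxyl group, and it is joined by a double bond to N9. N9 carries a methyl group. What must change? C7-C6 forms and H7-N9 forms, C7-H7 breaks, and C6-N9 drops to a single bond. So the transition state holds a ring of four atoms: C7, H7, N9 and C6.

What would you expect from these structures alone? The forecaster mistook C7-H7, which is α to oxygen and so somewhat weakened, for an unactivated bond, and it thought the hydroxyl group on C7 would help that carbon only a little. It expected the hydroxyl group on C6 to make that carbon somewhat less electrophilic. The nitrogen N9 would be only moderately basic. The forecaster concluded that neither partner would give a strong push, so the barrier should be very high. It reasoned that the contact between C7 and C6 should develop before C7-H7 gives way, because bringing the two carbons together should polarize that bond. The forecaster argued that breaking C7-H7 would carry the main cost, so the transition state should lie late. It expected a single passage through one saddle, with the path running in one stage.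

Two conventions come before any number. The level is B3LYP-D3(BJ)/def2-SVP in the gas phase and the energies are given in electronic energy, unless something else is named; a barrier is counted from the complex of the two partners. The bond orders are of Wiberg's kind, in the IAO basis and the charges are IAO charges.

Now walk the path from the reactant end. Where does the transition state lie? The transition state lies at 42% of the stretch of the path in which the bonds change. Put your eye on C7-C6, H7-N9 and C7-H7 there: at 42% of the stretch of the path in which the bonds change the electronic energy at B3LYP-D3(BJ)/def2-SVP in the gas phase is 89.1 kcal/mol above the complex of the two partners, with C7-C6 at 2.15 Å (bond order 0.32), H7-N9 at 1.32 Å (0.35), C7-H7 at 1.53 Å (0.24).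

How high is that saddle? The calculation gives a 90.6 kcal/mol barrier in electronic energy above the complex of the two partners at ωB97M-V/def2-TZVP//B3LYP-D3(BJ)/def2-SVP in the gas phase. Next to it stands an 89.1 kcal/mol barrier in electronic energy above the complex of the two partners at B3LYP-D3(BJ)/def2-SVP in the gas phase. The blind forecast of 58.0 kcal/mol for the barrier in electronic energy above the complex of the two partners at B3LYP-D3(BJ)/def2-SVP in the gas phase lies 31.1 kcal/mol under the calculated value.

Take C7-H7 as your yardstick. At the transition state, C7-C6 is less advanced than C7-H7. C7-H7 is further along than H7-N9 at the transition state. As to the sequence, the blind forecast that C7-C6 would change before C7-H7 along the path is one that the numbers lean against: they put C7-H7 ahead, though not by enough on every measure for a firm call. And the position of the saddle point? The blind forecast that the transition state would be late does not hold: the three forming and breaking bonds have made 48% of their change in bond order at the transition state, on average: by that measure (under 40% early, over 60% late) it is central; where it lies on the way, in per cent of the stretch, is another measure. The blind forecast that the path would run in one stage holds: the path runs in one stage.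

Read C7-C6, H7-N9 and C7-H7 once more: at 100% of the stretch of the path in which the bonds change the electronic energy at B3LYP-D3(BJ)/def2-SVP in the gas phase is 27.2 kcal/mol above the complex of the two partners, with C7-C6 at 1.95 Å (bond order 0.83), H7-N9 at 1.01 Å (0.91), C7-H7 at 2.36 Å (0.00). At 100% of that stretch the path is not yet at its end: the energy there lies 33.8 kcal/mol above the minimum at the product end of the path. The step has a reaction energy in electronic energy between the minima at the two ends of the path at B3LYP-D3(BJ)/def2-SVP in the gas phase that comes to -6.6 kcal/mol.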